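`Cl[C:5]#[N+:4][O-:1].CC(C)N(C)[C:8]#[N:9]>>CC(C)N(C)[c:8]1[o:1][n:4][c:5](Cl)[n:9]1`

`Cl[C:5]#[N+:4][O-:1].CCN(C)[C:8]#[N:9]>>CCN(C)[c:8]1[o:1][n:4][c:5](Cl)[n:9]1`

The pair shown is made of two reactions of a single class: from left to right as drawn, a 1,3-dipolar cycloaddition of a nitrile oxide to a cyano group each time.

The single change between the two structures is one alkyl group on the amino nitrogen: the isopropyl member has an isopropyl group there, the ethyl member an ethyl group. On the left-hand side of each reaction stand two separate molecules. One is the nitrile oxide, a chain of chlorine, C5, N4 and O1, with C5 triply bonded to N4, a positive formal charge on N4 and a negative formal charge on O1. The other is the cyano compound, in which C8 is triply bonded to N9 and singly bonded to the amino nitrogen. On the right-hand side stands one molecule with no formal charges, built around a five-membered ring of C8, O1, N4, C5 and N9. This ring has two bonds that the left-hand side lacks: C5-N9 and O1-C8. The triple bonds C5-N4 and N9-C8 are gone, and each of these atom pairs is joined by a ring bond on the right-hand side. On both sides, the changed group is attached to the amino nitrogen, which is bonded to C8. The group thus stands one atom away from C8, an atom whose bonds change.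

What is compared throughout is the electronic reaction energy at B3LYP-D3(BJ)/def2-SVP; structures are not part of the comparison: reactants and products are the gas-phase ones in both media; which member has the lower, that is the more negative, reaction energy is said only for differences above 1.0 kcal/mol; right-hand side less left-hand side, taken between the separate, relaxed molecules of the two sides: that is either member's reaction energy.

For the reaction energy in the gas phase the calculation returns -72.9 kcal/mol for the isopropyl member and -74.1 kcal/mol for the ethyl member, so that the ethyl member lies 1.2 kcal/mol lower.

The isopropyl member's reaction energy in a conductor-like polarizable continuum model of acetonitrile amounts to -69.1 kcal/mol, the ethyl member's to -70.0 kcal/mol; neither is named as the lower, since 0.9 kcal/mol is too close to call.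

The ethyl member's reaction energy less the isopropyl member's equals the energy of an exchange on paper, in which the ethyl member's reaction runs forwards and the isopropyl member's backwards.

Putting the conductor-like model of acetonitrile in place of the gas phase shifts the isopropyl member's reaction energy by +3.8 kcal/mol and the ethyl member's by +4.1 kcal/mol: the difference goes from -1.2 kcal/mol to -0.9 kcal/mol, a change of 0.3 kcal/mol.

For this class the count runs over 60 pairs, which draw on 45 reactions: a pair's difference changes by a median of 0.8 kcal/mol, against 3.8 kcal/mol for a reaction energy alone, both as sizes; in eight pairs out of ten the change is 1.1 kcal/mol or less; ranking is possible in the gas phase for 39 pairs: in the conductor-like model of acetonitrile the ranking comes out the same in 35, opposite in none, too close to call in 4; that count includes this pair.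

For one more pair from the class, no correction is applied: the difference in the gas phase is taken over in the conductor-like model of acetonitrile, and eight times out of ten that misses by 1.1 kcal/mol or less; the lower member stays the lower in 35 of 39 pairs that can be ranked; one reaction energy alone shifts by 3.8 kcal/mol in the median, at least double the 0.8 kcal/mol of a difference; the accuracy of the continuum model is not what these counts test.

In this pair the difference changes by 0.3 kcal/mol, within the rule's 1.1 kcal/mol; the ranking that can be given in the gas phase, with the ethyl member lower, is too close to call in the conductor-like model of acetonitrile.

How often such an estimate holds was counted on some computed cases of the class; for further cases it may hold less often.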